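What a forecaster could see of this step was the structures, the bonds that change, the level and the medium; what it could not see was any number of the calculation. The reaction as drawn is `CC(=O)O[C:2]1=[CH:9][CH2:6][S:4][CH:3]=[CH:5]1>>CC(=O)O/[C:2]([CH:9]=[CH2:6])=[CH:5]/[CH:3]=[S:4]`. The reactant is a six-membered ring that holds one sulfur atom and five carbon atoms. Read round the ring, S4 is bonded to C3, C3 is double-bonded to C5, C5 is bonded to C2, C2 is double-bonded to C9, C9 is bonded to C6, and C6, a saturated carbon with two hydrogens, is bonded back to S4. C2 carries the ester group through an oxygen atom, and the rest of that group stays untouched on both sides of the arrow. In the product the ring is gone. S4-C6 breaks, S4-C3 rises to a double bond, C6-C9 rises to a double bond, C2-C5 rises to a double bond, C9-C2 drops to a single bond and C5-C3 drops to a single bond. C6 ends as a methylene end, S4 as the sulfur of a thiocarbonyl group on C3, and the ester group stays on C2. As drawn, from left to right, this step is a six-electron ring opening of a 2H-thiopyran, in which the bond from sulfur to the saturated ring carbon breaks, to an open-chain thiocarbonyl compound with a cis middle double bond.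

The forecaster reasoned that the new carbon-sulfur pi bond would be weak compared with the carbon-sulfur single bond it replaces. It thought that sulfur would gain less from this pi bond than oxygen would in the same place. The open chain should therefore lie well above the ring, and the step should cost energy. The forecaster expected the ester group on C2 to have a small effect on the barrier, with some conjugation in the open diene and no change in mechanism. It thought the ring with its large sulfur atom would twist at low cost. The forecaster concluded that the transition state would look like the product and would be late. At that point S4-C6 should be stretched beyond a normal single bond, and the new carbon-sulfur pi bond and the methylene end should be largely formed. The forecaster guessed one value for the barrier and one value for the S4-C6 distance at the transition state.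

The saddle point found in the calculation has a single imaginary frequency of 220i cm-1, and the path has a single stage. For the energies, unless the sentence names something else, read every energy as electronic energy at ωB97M-V/def2-TZVP on geometries from B3LYP-D3(BJ)/def2-SVP in the gas phase and every barrier as measured from the reactant at its lowest located minimum. The climb from the ring to that saddle point amounts to a barrier of 29.6 kcal/mol in electronic energy above the reactant at its lowest located minimum at ωB97M-V/def2-TZVP//B3LYP-D3(BJ)/def2-SVP in the gas phase. The blind forecast of 30.0 kcal/mol for the barrier in electronic energy above the reactant at its lowest located minimum at ωB97M-V/def2-TZVP//B3LYP-D3(BJ)/def2-SVP in the gas phase was 0.4 kcal/mol too high, which counts as a hit. For the step as a whole the calculation reports a 17.9 kcal/mol reaction energy in electronic energy between the reactant and the product, each at its lowest located minimum at ωB97M-V/def2-TZVP//B3LYP-D3(BJ)/def2-SVP in the gas phase.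

Next comes the distance between sulfur and the saturated carbon. The optimised structures have an S4-C6 distance of 1.84 Å at the reactant end of the path and an S4-C6 distance of 2.61 Å at the transition state. The forecast of 2.35 Å for S4-C6 was 0.26 Å too short.

The bond orders are of Wiberg's kind, in the IAO basis and the charges are IAO charges, at B3LYP-D3(BJ)/def2-SVP. Sulfur and the saturated carbon enter the path as S4 with a charge of 0.18 e at the reactant end of the path beside C6 with a charge of -0.31 e. Then come S4 with a charge of -0.04 e at the transition state and C6 with a charge of -0.20 e. How far have the bonds come at the saddle point? What remains of the breaking bond is S4-C6 with a bond order of 0.31, and S4-C6 stands at 75% of its change in bond order. On the way to the open chain the computed structure has S4-C3 with a bond order of 1.58, C6-C9 with a bond order of 1.57 and C2-C5 with a bond order of 1.40. Beside them stand C9-C2 with a bond order of 1.28 and C5-C3 with a bond order of 1.36. The blind forecast that the transition state would be late holds: the saddle point is late.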